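Reading the structures as drawn, the step is `COC[N:5]=[N+:4]=[N-:2].Clc1cccc([C:1]#[N:6])c1>>COC[n:5]1[n:4][n:2][n:6][c:1]1-c1cccc(Cl)c1`. On the azide, N5 carries a methoxymethyl group, and the chain runs from N5 through N4 to N2, which stands at the end with nothing else attached. On the nitrile, C1 is bonded to a benzene ring with a chlorine in the meta position, and N6 is the end atom of the cyano group. Two bonds have to form, N5-C1 and N2-N6. In the product these close a five-membered ring of N5, N4, N2, N6 and C1, so the methoxymethyl group and the chlorinated ring end up on neighbouring ring atoms.

As drawn, from left to right, this step is a 1,3-dipolar cycloaddition of an organic azide to a cyano group.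

The saddle point, where the five reacting atoms form a ring, and the minima on both sides were optimised at B3LYP-D3(BJ)/def2-SVP. Every other level below is a single point on those structures. When I read a barrier in a paper, I want to know which level stands behind it. How high is the barrier for this step? How much energy separates the two sides? And how far do those numbers differ from level to level?

Unless something else is named, barriers are counted from the separated molecules and given in electronic energy, in the gas phase, at B3LYP-D3(BJ)/def2-SVP. The calculation gives a 19.0 kcal/mol barrier above the separated molecules, in electronic energy at B3LYP-D3(BJ)/def2-SVP in the gas phase. For the whole change to the product there is a reaction energy of -34.6 kcal/mol between the separate, relaxed molecules of the two sides, in electronic energy at B3LYP-D3(BJ)/def2-SVP in the gas phase.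

What does a change of basis set alone do here? The opening single point keeps the same functional and swaps the basis set. It returns an 18.2 kcal/mol barrier above the separated molecules, in electronic energy at B3LYP-D3(BJ)/6-31G(d)//B3LYP-D3(BJ)/def2-SVP in the gas phase. Across the two sides it has a reaction energy of -35.0 kcal/mol between the separate, relaxed molecules of the two sides, in electronic energy at B3LYP-D3(BJ)/6-31G(d)//B3LYP-D3(BJ)/def2-SVP in the gas phase. Going from B3LYP-D3(BJ)/def2-SVP to B3LYP-D3(BJ)/6-31G(d)//B3LYP-D3(BJ)/def2-SVP, in electronic energy in the gas phase, moves the barrier, counted from the separated molecules, by 0.8 kcal/mol: the two values count as about the same.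

Now another level, PBE0-D3(BJ)/def2-TZVP. Here the step shows a 21.7 kcal/mol barrier above the separated molecules, in electronic energy at PBE0-D3(BJ)/def2-TZVP//B3LYP-D3(BJ)/def2-SVP in the gas phase. The two sides are separated by a reaction energy of -37.7 kcal/mol between the separate, relaxed molecules of the two sides, in electronic energy at PBE0-D3(BJ)/def2-TZVP//B3LYP-D3(BJ)/def2-SVP in the gas phase. Going from B3LYP-D3(BJ)/def2-SVP to PBE0-D3(BJ)/def2-TZVP//B3LYP-D3(BJ)/def2-SVP, in electronic energy in the gas phase, raises the barrier, counted from the separated molecules, by 2.7 kcal/mol.

What of ωB97X-D/def2-SVP, which uses the basis set of the optimisation? On the same geometries the calculation returns a 21.5 kcal/mol barrier above the separated molecules, in electronic energy at ωB97X-D/def2-SVP//B3LYP-D3(BJ)/def2-SVP in the gas phase. For the two sides it has a reaction energy of -41.3 kcal/mol between the separate, relaxed molecules of the two sides, in electronic energy at ωB97X-D/def2-SVP//B3LYP-D3(BJ)/def2-SVP in the gas phase. Going from B3LYP-D3(BJ)/def2-SVP to ωB97X-D/def2-SVP//B3LYP-D3(BJ)/def2-SVP, in electronic energy in the gas phase, raises the barrier, counted from the separated molecules, by 2.5 kcal/mol.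

The last two levels share one functional and differ in basis set. The first of the pair, M06-2X/6-311+G(d,p), has a 23.8 kcal/mol barrier above the separated molecules, in electronic energy at M06-2X/6-311+G(d,p)//B3LYP-D3(BJ)/def2-SVP in the gas phase. Its figure for the two sides is a reaction energy of -33.5 kcal/mol between the separate, relaxed molecules of the two sides, in electronic energy at M06-2X/6-311+G(d,p)//B3LYP-D3(BJ)/def2-SVP in the gas phase. Going from B3LYP-D3(BJ)/def2-SVP to M06-2X/6-311+G(d,p)//B3LYP-D3(BJ)/def2-SVP, in electronic energy in the gas phase, raises the barrier, counted from the separated molecules, by 4.8 kcal/mol.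

That leaves M06-2X/def2-TZVP. The saddle point stands there with a 26.9 kcal/mol barrier above the separated molecules, in electronic energy at M06-2X/def2-TZVP//B3LYP-D3(BJ)/def2-SVP in the gas phase. The two sides come out with a reaction energy of -31.4 kcal/mol between the separate, relaxed molecules of the two sides, in electronic energy at M06-2X/def2-TZVP//B3LYP-D3(BJ)/def2-SVP in the gas phase. Going from B3LYP-D3(BJ)/def2-SVP to M06-2X/def2-TZVP//B3LYP-D3(BJ)/def2-SVP, in electronic energy in the gas phase, raises the barrier, counted from the separated molecules, by 7.9 kcal/mol.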